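Faced with `c1[n+](cc(Oc2ccccc2)c(c1)C(=O)[O-])[O-:5].C=C[CH2:4][Br:3]>>c1c[n+](cc(Oc2ccccc2)c1C([O-])=O)[O:5][CH2:4]C=C.[Br-:3]`, the forecaster thought that O5 would attack C4 from the back side and drive bromide out. As drawn, the step is a halide displacement at carbon by an anion.

The substrate is a six-membered ring holding one nitrogen, with a carboxylate group and a phenoxy group on neighbouring ring carbons. Its ring nitrogen carries a plus charge and bears the oxygen O5, which carries a minus charge. In the allyl bromide, the methylene carbon C4 is bonded to Br3. O5-C4 forms, and C4-Br3 breaks.

How high should the barrier be? The forecaster reasoned that the net negative charge of the substrate would matter first. It argued that a neutral attacker would have to pay for separating charges. Here the forecaster reasoned that the charge would only move from the carboxylate end towards the leaving bromide. It thought the carboxylate would also push electron density into the ring and make O5 somewhat more nucleophilic. The phenoxy group was thought to add only mild inductive withdrawal.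

Against this, the forecaster judged that O5 would be a weak nucleophile because its lone pairs were partly delocalised. It reasoned that the ring unit formed in the product would be high in energy. The step should then be roughly thermoneutral or uphill. The forecaster concluded that these arguments would yield one figure for the barrier.

What should the transition state look like? The forecaster reasoned that a weak nucleophile and an uphill step would give a somewhat late transition state. It expected C4-Br3 to be clearly stretched beyond a normal length and O5-C4 to remain longer than a finished bond.

Now the calculation. Behind coordinates and energies stands OrbMol v2, which is a neural network potential. The zero is the partners' complex, in gas-phase free energy (298 K, 1 atm, Grimme's treatment of low modes), except where stated.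

How large is the barrier, then? The climb comes out as a barrier of 19.6 kcal/mol. The blind forecast of 17.0 kcal/mol for the barrier lay 2.6 kcal/mol too low. The path started from a single starting conformer.

What of the shape around C4? Charges and Wiberg bond orders were computed with GFN2-xTB. The optimised structure has O5-C4-Br3 at 165° at the saddle point. The two changing bonds appear as O5-C4 with a bond order of 0.39 at the saddle and C4-Br3 with a bond order of 0.38.

The lengths remain, beginning with the bond to oxygen. The computed structures show O5-C4 measuring 1.46 Å at the path's end and an O5-C4 distance of 1.90 Å in the transition structure. The forecast of 1.95 Å for O5-C4 turned out 0.05 Å too long.

The bond to bromine is the remaining question. The calculation finds C4-Br3 at 1.98 Å at the reactant end and a C4-Br3 distance of 2.60 Å in the transition structure. The forecast of 2.40 Å for C4-Br3 ended up 0.20 Å too short. The potential was trained to match ωB97M-V/def2-TZVPD.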